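How far along its path does the saddle point of this step lie, and where does that place the step among the others of its class? As drawn in `C/[N:1]=[C:3](\C)[O:4][c:9]1ccccc1>>C[N:1]([C:3](C)=[O:4])[c:9]1ccccc1`, a methyl group stands on N1, another methyl group stands on C3, and a phenyl group stands on O4, joined to it through the ring carbon C9. C3 lies between N1 and O4 and is double-bonded to N1 in the reactant. The phenyl ring bears no other substituent, so both ring carbons next to C9 carry hydrogen. N1 carries no hydrogen, and neither molecule has a formal charge. The reactant `C/[N:1]=[C:3](\C)[O:4][c:9]1ccccc1` is an imidate, with O4 bridging C3 and the phenyl group; the product `C[C:3](=[O:4])[N:1](C)[c:9]1ccccc1` is a tertiary amide, with N1 bearing the methyl group, the phenyl group and the acetyl group, whose carbonyl carbon is C3. As drawn, from left to right, this step is a Chapman rearrangement. The two structures are isomers: they hold the same atoms, and what differs is the place of the phenyl group. That group leaves O4 and arrives on N1. One bond forms, C9-N1, and one bond breaks, C9-O4. O4-C3 rises to a double bond, and C3-N1 drops to a single bond. The double bond of the reactant, between C3 and N1, thus gives way to a double bond between C3 and O4 in the product. The methyl group on N1 stays on N1, the methyl group on C3 stays on C3, and the ring stays intact. In the product O4 is bonded to C3 alone, and N1 has three carbon neighbours: the methyl carbon, C3 and C9. C9 is the atom that exchanges one partner for another, O4 for N1, and the two bonds at C9 are the ones whose progress is at issue here. What remains to be asked is how far C9-N1 and C9-O4 have come at the saddle point of the path that joins these two structures. At B3LYP-D3(BJ)/def2-SVP in the gas phase: electronic energies, counted from the minimum at the reactant end of the path; a bond's progress is the share made of its change in Wiberg bond order between the path's two ends. This step's barrier is 40.8 kcal/mol and its reaction energy -18.8 kcal/mol. The saddle point has C9-N1 at 1.83 Å (bond order 0.51) and C9-O4 at 1.71 Å (bond order 0.57). The 111 steps of its class, computed alike, have a median of 46% for how far the two forming and breaking bonds have come at the saddle point, and eight of ten lie between 45% and 47%; here it is 46% on the mean: this step lies at that median. Halved at the median of their reaction energies, -18.7 kcal/mol, these steps show a median of 46% at the saddle points of the more downhill half and of 46% in the other half: within a point of each other: in this class the two halves do not part; this step is of the more downhill half. Three classes, computed alike and ordered by their median reaction energies, each with that median and, behind it, the median of how far the bonds have come at its saddle points: a [4+2] cycloaddition of an alpha-oxoketene with an alkyne to a 4H-pyran-4-one, 102 steps: -58.8 kcal/mol, 24%; this step's class, 111 steps: -18.7 kcal/mol, 46%; an electrocyclic ring opening of a cyclobutenone to a vinylketene, 697 steps: -1.1 kcal/mol, 59%. On a next step of this step's class allow for one point to either side of the class's median: eight of ten or more of its steps lie within that.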